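A: Here is the step: `CC(=O)N(C)[C:4](=[CH2:8])[CH-:7][N+:1]#[C:3]C>>CC(=O)N(C)[C:4]1=[CH:7][N:1]=[C:3](C)[CH2:8]1`. The bond to make is C3-C8, which closes the ring. The drawing has no bond that breaks outright.

B: What stands at the two ends of that new bond?

A: C8 is the methylene end of the vinyl unit on C4, and C4 also bears the amide nitrogen. C3 carries the methyl group and is triply bonded to N1. On the left, N1 has a plus charge and its neighbour C7 a minus charge.

B: What else changes in the drawing?

A: C4-C8 drops to a single bond and C7-C4 rises to a double bond. C3-N1 is drawn triple on the left and double on the right. The formal charges on C7 and N1 are gone on the right. The product is a neutral five-membered ring.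

B: And the name of the step?

A: The step drawn here, read from left to right, is a 1,5-electrocyclisation of a C-vinyl nitrile ylide.

B: Then three questions are open. How high is the saddle point on the way to that ring? From where is the height counted? How far does it move with the level of theory?

A: Barriers are counted from the reactant at its lowest located minimum; unless something else is named they are given in electronic energy, in the gas phase, at ωB97M-V/def2-TZVP//B3LYP-D3(BJ)/def2-SVP. The calculation gives the step an 8.5 kcal/mol barrier in electronic energy above the reactant at its lowest located minimum at ωB97M-V/def2-TZVP//B3LYP-D3(BJ)/def2-SVP in the gas phase.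

B: The path has a minimum of its own at the reactant end. What is the height from there?

A: From that end, the step has an 8.5 kcal/mol barrier in electronic energy above the minimum at the reactant end of the path at ωB97M-V/def2-TZVP//B3LYP-D3(BJ)/def2-SVP in the gas phase.

B: Now keep the geometries and change the level of theory. What comes out?

A: With the saddle point and the minima on both sides kept as optimised at B3LYP-D3(BJ)/def2-SVP, the barrier in electronic energy above the reactant at its lowest located minimum in the gas phase comes to 11.1 kcal/mol at B3LYP-D3(BJ)/def2-SVP, 11.2 kcal/mol at B3LYP/6-31G(d), 9.9 kcal/mol at B3LYP-D3(BJ)/6-31G(d), 10.6 kcal/mol at PBE0-D3(BJ)/def2-SVP and 8.5 kcal/mol at ωB97M-V/def2-TZVP.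

B: What does each alternative do against the level of the geometries?

A: Set against B3LYP-D3(BJ)/def2-SVP, B3LYP/6-31G(d)//B3LYP-D3(BJ)/def2-SVP moves the barrier, counted from the reactant at its lowest located minimum, by 0.1 kcal/mol, which counts as about the same, both in electronic energy in the gas phase.

B: The next one?

A: Set against B3LYP-D3(BJ)/def2-SVP, B3LYP-D3(BJ)/6-31G(d)//B3LYP-D3(BJ)/def2-SVP lowers the barrier, counted from the reactant at its lowest located minimum, by 1.2 kcal/mol, both in electronic energy in the gas phase.

B: And the remaining one?

A: Set against B3LYP-D3(BJ)/def2-SVP, PBE0-D3(BJ)/def2-SVP//B3LYP-D3(BJ)/def2-SVP moves the barrier, counted from the reactant at its lowest located minimum, by 0.5 kcal/mol, which counts as about the same, both in electronic energy in the gas phase.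

B: Where does the step lead, then?

A: The step has a reaction energy of -41.7 kcal/mol in electronic energy between the minima at the two ends of the path at B3LYP-D3(BJ)/def2-SVP in the gas phase.

B: The ring closure has a reaction energy of -49.3 kcal/mol in electronic energy between the minima at the two ends of the path at ωB97M-V/def2-TZVP//B3LYP-D3(BJ)/def2-SVP in the gas phase.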